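The forecaster pictured a dipole with an iminium carbon at one end and an anionic nitrogen at the other: `O=C1CC[N+:9](=[CH2:8])[N-:7]1.CO/[CH:3]=[CH:2]/C>>CO[C@H:3]1[N:7]2C(=O)CC[N:9]2[CH2:8][C@@H:2]1C`. I start from that drawing.

As drawn, from left to right, this step is a 1,3-dipolar cycloaddition of an azomethine imine to an alkene.

Partner A is `[CH2:8]=[N+:9]1CCC(=O)[N-:7]1`, which bears N7, C8 and N9, and partner B is `C/[CH:2]=[CH:3]/OC`, which bears C2 and C3.

I read the drawing atom by atom. Partner A is a five-membered ring. N7 and N9 are bonded to each other in that ring. N7 is also bonded to the carbonyl carbon. N9 carries the formal plus charge and the methylene end C8. N7 carries the formal minus charge. Partner B is an open chain. C3 carries the methoxy group and C2 carries the methyl group.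

Now I commit to the bonds. Two bonds form, C8-C2 and N7-C3. C8-N9 drops to a single bond. C2-C3 drops to a single bond. N7 and N9 both end without a formal charge. The carbonyl, the methoxy group and the methyl group stay in the product.

Now the forecaster's reasoning, step by step. The forecaster reasoned that C8 would be the electrophilic end of the dipole. It reasoned that N7 would be the nucleophilic end. It thought the negative charge would be shared with the ring carbonyl. It thought the alkene of partner B would be strongly polarised. The methoxy oxygen should push electron density onto C2. C3 should then be the site that accepts a nucleophile. The forecaster concluded that C2 would attack C8 and that N7 would close onto C3. It expected the C8-C2 bond to lead at the saddle point. It expected N7-C3 to trail behind with a long distance. From this it guessed one distance for each forming bond. The forecaster judged the transition state to be central overall. It concluded that matched polarity and a preorganised cyclic dipole would make the step easy. It guessed a figure for the barrier from that.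

That closes the forecast. I open the calculation at the saddle point, which has the endo shape. Endo and exo go by the alkene's methyl group here, and not by its ether group. The optimised structure has a single imaginary frequency of 332i cm-1. I ask what moves in that mode. C8-C2 makes up 81% of the stretching of the two forming bonds in the imaginary mode, and N7-C3 makes up 19% of the stretching of the two forming bonds in the imaginary mode.

Now the C8-C2 contact. The calculation puts C8-C2 at 2.11 Å at the transition state. On that distance, the forecast of 2.15 Å for C8-C2 proved 0.04 Å too long, which counts as a hit. I set beside it C8-C2 at 1.55 Å at the product end of the path.

Next I take the other contact. The saddle geometry has N7-C3 at 2.42 Å at the transition state. The forecast of 2.50 Å for N7-C3 proved 0.08 Å too long, which counts as a hit. Again I set beside it N7-C3 at 1.45 Å at the product end of the path.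

How far have the bonds come? By bond order is meant the Wiberg bond order in the IAO basis, by charge the IAO charge, at B3LYP-D3(BJ)/def2-SVP. The saddle point carries a bond order of 0.42 for C8-C2 at the transition state and a bond order of 0.20 for N7-C3. C8-C2 has made 42% of its change in bond order, and N7-C3 has made 20% of its change in bond order. The two forming bonds have made 31% of their change in bond order on average. The blind forecast that the transition state would be central does not hold: this is an early transition state.

I turn to the two bonds drawn double. For them I find a bond order of 1.36 for C8-N9 at the transition state and a bond order of 1.43 for C2-C3.

Then the sequence along the path. Along the path C8-C2 changes before N7-C3, and along the path the bonds change in one stage.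

What about the electrons? Partner B has given up 0.15 e of charge at the transition state, and partner A has taken up 0.15 e of charge at the transition state. I check the frontier orbitals of the two partners too. The gap from the HOMO of partner A to the LUMO of partner B at B3LYP-D3(BJ)/def2-SVP, 7.1 eV, is larger than the gap from the HOMO of partner B to the LUMO of partner A at B3LYP-D3(BJ)/def2-SVP, 4.1 eV.

Energy comes at the end of my list. The setting, unless another is named: electronic energy, ωB97M-V/def2-TZVP//B3LYP-D3(BJ)/def2-SVP, the gas phase, with a barrier measured from the separated molecules. The balance of the whole step comes to a -47.0 kcal/mol reaction energy in electronic energy between the separate, relaxed molecules of the two sides at ωB97M-V/def2-TZVP//B3LYP-D3(BJ)/def2-SVP in the gas phase.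

Now the climb itself. The barrier in electronic energy above the separated molecules in the gas phase, always with the saddle point and the minima on both sides as optimised at B3LYP-D3(BJ)/def2-SVP, comes to 8.8 kcal/mol at M06-2X/def2-TZVP, 4.9 kcal/mol at PBE0-D3(BJ)/def2-TZVP, 5.8 kcal/mol at ωB97X-D/6-311+G(d,p) and 7.4 kcal/mol at ωB97M-V/def2-TZVP. On the height, the blind forecast of 13.0 kcal/mol for the barrier in electronic energy above the separated molecules at ωB97M-V/def2-TZVP//B3LYP-D3(BJ)/def2-SVP in the gas phase proved 5.6 kcal/mol too high.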